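A: The bonds to make and break stand in `CC[C:1]([C-:4](S(C)(=O)=O)[N+:9](C)=[CH2:6])=[O:5]>>CC[C:1]1=[C:4](S(C)(=O)=O)[N:9](C)[CH2:6][O:5]1`. C6-O5 forms, and it is the one new bond between atoms that are unbonded in the reactant. C4-C1 rises to a double bond, N9-C6 drops to a single bond and C1-O5 drops to a single bond.

B: So no bond is lost outright. What do the atoms bring to it?

A: O5 is the carbonyl oxygen on C1, and C6 is the methylene end on N9. In the reactant C4 carries the negative formal charge and N9 the positive one; in the product both are neutral. The ethyl group on C1, the methyl group on N9 and the methylsulfonyl group on C4 stay where they are. The product ring holds five atoms.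

B: Give it its name.

A: As drawn, from left to right, this step is a ring closure of an acyl azomethine ylide to a 4-oxazoline.

B: Then two things are open. How high is the saddle point, and which number does anyone mean by "the barrier"?

A: We need a convention before any number: unless the sentence names something else, read every energy as electronic energy at ωB97M-V/def2-TZVP on geometries from B3LYP-D3(BJ)/def2-SVP in the gas phase and every barrier as measured from the reactant at its lowest located minimum.

B: How high, then?

A: The ring closure has a barrier of 1.1 kcal/mol at ωB97M-V/def2-TZVP//B3LYP-D3(BJ)/def2-SVP in the gas phase, in electronic energy, above the reactant at its lowest located minimum.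

B: That is the bare electronic energy. What happens once the vibrations enter?

A: The step then has a barrier of 1.1 kcal/mol at ωB97M-V/def2-TZVP//B3LYP-D3(BJ)/def2-SVP in the gas phase, in electronic energy with zero-point energy, above the reactant at its lowest located minimum. Next comes a barrier of 0.6 kcal/mol at ωB97M-V/def2-TZVP//B3LYP-D3(BJ)/def2-SVP in the gas phase, in enthalpy, above the reactant at its lowest located minimum.

B: What exactly is the free energy of activation?

A: It is the difference between the transition state and the reactant with thermal motion counted in, the quantity that enters the rate expression of transition state theory. For this step the calculation arrives at a barrier of 1.6 kcal/mol at ωB97M-V/def2-TZVP//B3LYP-D3(BJ)/def2-SVP in the gas phase, in free energy (harmonic, 1 atm), above the reactant at its lowest located minimum. Seen from the geometry's own level, the barrier, counted from the reactant at its lowest located minimum, moves by 0.5 kcal/mol when free energy (harmonic, 1 atm) takes the place of electronic energy at B3LYP-D3(BJ)/def2-SVP in the gas phase: the two values count as about the same.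

B: And the treatment of the low modes, or the standard state?

A: The low modes give a barrier of 1.5 kcal/mol at ωB97M-V/def2-TZVP//B3LYP-D3(BJ)/def2-SVP in the gas phase, in free energy (low modes after Grimme, 1 atm), above the reactant at its lowest located minimum. The standard state gives a barrier of 1.6 kcal/mol at ωB97M-V/def2-TZVP//B3LYP-D3(BJ)/def2-SVP in the gas phase, in free energy (harmonic, 1 M), above the reactant at its lowest located minimum, and both changes at once give a barrier of 1.5 kcal/mol at ωB97M-V/def2-TZVP//B3LYP-D3(BJ)/def2-SVP in the gas phase, in free energy (low modes after Grimme, 1 M), above the reactant at its lowest located minimum.

B: Now keep the geometries and change the method. What comes out?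

A: On the geometries optimised at B3LYP-D3(BJ)/def2-SVP, the saddle point's and those of the minima on both sides, the barrier in electronic energy above the reactant at its lowest located minimum in the gas phase comes to 2.0 kcal/mol at B3LYP-D3(BJ)/def2-SVP, 0.8 kcal/mol at B3LYP/6-31G(d), 1.9 kcal/mol at B3LYP-D3(BJ)/def2-TZVP, 1.6 kcal/mol at ωB97X-D/def2-TZVP and 1.1 kcal/mol at ωB97M-V/def2-TZVP.

B: And each one against the geometry's own level?

A: One by one: going from B3LYP-D3(BJ)/def2-SVP to B3LYP/6-31G(d)//B3LYP-D3(BJ)/def2-SVP, in electronic energy in the gas phase, lowers the barrier, counted from the reactant at its lowest located minimum, by 1.2 kcal/mol. Then, going from B3LYP-D3(BJ)/def2-SVP to B3LYP-D3(BJ)/def2-TZVP//B3LYP-D3(BJ)/def2-SVP, in electronic energy in the gas phase, moves the barrier, counted from the reactant at its lowest located minimum, by 0.1 kcal/mol: the two values count as about the same. Lastly, going from B3LYP-D3(BJ)/def2-SVP to ωB97X-D/def2-TZVP//B3LYP-D3(BJ)/def2-SVP, in electronic energy in the gas phase, moves the barrier, counted from the reactant at its lowest located minimum, by 0.4 kcal/mol: the two values count as about the same.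

B: What about a continuum around the molecule?

A: The calculation treats two solvents with two models each. The barrier, counted from the reactant at its lowest located minimum, rises by 1.7 kcal/mol on the way from the gas phase into a conductor-like polarizable continuum model of acetonitrile, at B3LYP-D3(BJ)/def2-SVP, in electronic energy, and the barrier, counted from the reactant at its lowest located minimum, rises by 1.4 kcal/mol on the way from the gas phase into the SMD (solvation model based on density) continuum model of acetonitrile, at B3LYP-D3(BJ)/def2-SVP, in electronic energy.

B: And the other solvent?

A: The barrier, counted from the reactant at its lowest located minimum, moves by 0.9 kcal/mol on the way from the gas phase into a conductor-like polarizable continuum model of toluene, at B3LYP-D3(BJ)/def2-SVP, in electronic energy: the two values count as about the same, and the barrier, counted from the reactant at its lowest located minimum, moves by 0.6 kcal/mol on the way from the gas phase into the SMD (solvation model based on density) continuum model of toluene, at B3LYP-D3(BJ)/def2-SVP, in electronic energy: the two values count as about the same.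

B: Where does the step lead?

A: The ring closure has a -11.6 kcal/mol reaction energy at B3LYP-D3(BJ)/def2-SVP in the gas phase, in electronic energy, between the minima at the two ends of the path. It also has a -17.5 kcal/mol reaction energy at ωB97M-V/def2-TZVP//B3LYP-D3(BJ)/def2-SVP in the gas phase, in electronic energy, between the minima at the two ends of the path.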